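`O=[C:6]1NC[CH2:2][NH:4]1`

With N4-H2 to be made and C2-H2 to be broken, what does the step `O=[C:6]1NC[CH2:2][NH:4]1>>O=[C:6]1NC[CH-:2][NH2+:4]1` look like, and what barrier does it carry?

The steps classed with this one are steps that start from one molecule, taken from two public data sets and computed anew; they share one pattern of bonds with it: a hydrogen-nitrogen bond forms and a carbon-hydrogen bond breaks. The class takes in which changing bonds share an atom and leaves out all else in a structure; in size the members go up to 9 non-hydrogen atoms.

The reactant `O=[C:6]1NC[CH2:2][NH:4]1` is a cyclic urea whose ring holds three carbons and two nitrogens. C6 is the carbonyl carbon of that ring, double-bonded to its oxygen and flanked by both nitrogens. N4 is one of these nitrogens: it is bonded to C6 and to C2, and it bears one hydrogen. C2 is a methylene carbon, bonded to N4 and to the second methylene carbon of the ring, and H2 is one of its two hydrogens. The remaining ring nitrogen, which also bears one hydrogen, links C6 to that second methylene carbon. C2 and N4 are directly bonded, and H2 passes from the one atom to the other. No partner molecule takes part. The product `O=[C:6]1NC[CH-:2][NH2+:4]1` has the new N4-H2 bond: N4 now bears two hydrogens and a formal positive charge, while C2 bears one hydrogen and a formal negative charge. The two opposite charges stand on neighbouring ring atoms.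

Geometries from B3LYP-D3(BJ)/def2-SVP; on them electronic energies in the gas phase, barriers from the minimum at the reactant end of the path. From B3LYP/def2-SVP to B3LYP-D3(BJ)/def2-SVP this step's barrier goes from 89.6 kcal/mol to 89.2 kcal/mol: by -0.4 kcal/mol. Over 223 steps of the class, computed alike, that change has a median of -0.2 kcal/mol; its middle eight tenths run from -0.6 kcal/mol to +0.2 kcal/mol: this step lies inside that span. A small median move, -0.2 kcal/mol: the allowance is what to mind; for a next step of this class computed alike, add the class's median to its barrier at B3LYP/def2-SVP and allow 0.4 kcal/mol either way for the barrier at B3LYP-D3(BJ)/def2-SVP: in the class itself that held for eight of ten or more of the steps. This step's own two misses: 0.4 kcal/mol with nothing added, 0.2 kcal/mol with the median added (89.4 kcal/mol against 89.2 kcal/mol); the second is within the allowance. This step belongs to the 223 steps counted.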